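The question is what "the barrier" of the step `C([N:9](Cc1cccc(c1)Cl)C)c1nc(nc(Nc2ccccc2C)n1)N.[CH3:2][Cl:3]>>[N+:9]([CH3:2])(C)(Cc1nc(nc(n1)N)Nc1ccccc1C)Cc1cc(Cl)ccc1.[Cl-:3]` means, and which numbers belong to its one saddle point. N9-C2 forms and C2-Cl3 breaks. C2 is the methyl carbon of the chloromethane: in the reactants it is bonded to Cl3, in the product to N9. N9 of the substrate bears three carbon groups and no formal charge; in the product it bears four and a formal positive charge, and Cl3 stands apart as chloride. The step is a halide displacement at carbon by a tertiary amine.

Three questions are open. How high does the saddle point stand? What happens to that number when the kind of energy changes? And what happens to it when the count begins elsewhere?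

Barriers start from the isolated molecules, in gas-phase electronic energy, where nothing else is named. The source of coordinates and energies is the neural network potential OrbMol v2. The saddle point of this step carries a barrier that comes to 26.3 kcal/mol above the separate molecules, in electronic energy. The barrier rests on one starting conformer.

Now the kind of energy. The treatment of low modes after Grimme places the entropy of each vibration between that of a harmonic oscillator and that of a free rotor, the closer to the rotor the softer the vibration, while zero-point energy and enthalpy stay harmonic. Free energy (low modes after Grimme, 298 K, 1 atm) instead of electronic energy lifts the barrier measured from the isolated molecules by 14.6 kcal/mol. The saddle point then carries a barrier that comes to 40.9 kcal/mol above the separated molecules, in free energy.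

Now the zero of the count. The two partners also form a minimum with each other. That zero gives a barrier that comes to 33.6 kcal/mol above the complex of the two partners, in electronic energy. The electronic barrier is 7.3 kcal/mol higher from the complex of both partners than from the separated molecules. The same zero also gives a barrier that comes to 36.1 kcal/mol above the complex of both partners, in free energy. The potential imitates ωB97M-V in def2-TZVPD.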